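Look at what all four paths share. The partners are the same every time: `F[C:5]([CH:2]=[CH2:9])=[CH2:1]`, with fluorine on C5 and with C1 and C9 as its two ends, and `CC[CH:6]=[S:4]`, with an ethyl group on C6 and a carbon-sulfur double bond between C6 and S4. Here is one of the four paths as drawn: `F[C:5]([CH:2]=[CH2:9])=[CH2:1].CC[CH:6]=[S:4]>>CC[C@H:6]1[CH2:1][C:5](F)=[CH:2][CH2:9][S:4]1`. What do you see happen? Two bonds form, and a new ring closes. At the transition state the reacting atoms form a ring of six atoms, on every path. C6-S4 drops to a single bond. Inside the fluorinated partner, C1-C5 drops to a single bond, C2-C9 drops to a single bond, and C5-C2 rises to a double bond.

So where is the fork? It lies in which end meets which atom. On one side, C1-C6 forms and C9-S4 forms. That side holds two paths: the endo sulfur opposite inner substituent path, ending in `CC[C@H:6]1[CH2:1][C:5](F)=[CH:2][CH2:9][S:4]1`, and the exo sulfur opposite inner substituent path, ending in `CC[C@@H:6]1[CH2:1][C:5](F)=[CH:2][CH2:9][S:4]1`. These two drawings are mirror images, and the hand drawn is arbitrary: each path gives both enantiomers. On the other side, C9-C6 forms and C1-S4 forms. That side also holds two paths, the endo sulfur near inner substituent path and the exo sulfur near inner substituent path, and both end in `CC[C@@H]1CC=C(F)CS1`. Inside each pair the bonds are the same, and the paths go by the names endo and exo.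

That leaves you with open questions. What does each transition state look like? How high is each barrier? Does anything at the transition states go along with those barriers?

Begin with the new bonds, and for those you need one convention: by bond order is meant the Wiberg bond order in the IAO basis, by charge the IAO charge, at B3LYP-D3(BJ)/def2-SVP. Take the endo sulfur opposite inner substituent path. There, C1-C6 has covered 34% of the way to its product bond order at the transition state of the endo sulfur opposite inner substituent path, and C9-S4 has covered 25% of the way to its product bond order. Now its exo partner: C1-C6 has covered 31% of the way to its product bond order at the transition state of the exo sulfur opposite inner substituent path, and C9-S4 has covered 28% of the way to its product bond order. Cross to the other side of the fork. C9-C6 has covered 34% of the way to its product bond order at the transition state of the endo sulfur near inner substituent path, and C1-S4 has covered 30% of the way to its product bond order. The last path remains: C9-C6 has covered 31% of the way to its product bond order at the transition state of the exo sulfur near inner substituent path, and C1-S4 has covered 31% of the way to its product bond order. For that path the calculation adds one plain statement: at the transition state of the exo sulfur near inner substituent path, C9-C6 and C1-S4 are about equally far along. And where do these saddle points stand along the way? The transition state is early in all four paths.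

Now for the energies. Unless something else is named, barriers are counted from the separated molecules and given in electronic energy, in the gas phase, at ωB97M-V/def2-TZVP//B3LYP-D3(BJ)/def2-SVP. How high are the four barriers? In rising order of the barrier in electronic energy above the separated molecules at ωB97M-V/def2-TZVP//B3LYP-D3(BJ)/def2-SVP in the gas phase: the endo sulfur opposite inner substituent path, 9.9 kcal/mol, and the exo sulfur opposite inner substituent path, 10.8 kcal/mol, about the same; the endo sulfur near inner substituent path, 12.0 kcal/mol, and the exo sulfur near inner substituent path, 12.3 kcal/mol, about the same.

Stay for a moment with the pair on the first side of the fork: the barrier in electronic energy above the separated molecules at ωB97M-V/def2-TZVP//B3LYP-D3(BJ)/def2-SVP in the gas phase of the exo sulfur opposite inner substituent path and that of the endo sulfur opposite inner substituent path lie 0.9 kcal/mol apart, which counts as about the same. The endo sulfur opposite inner substituent path and the exo sulfur opposite inner substituent path lie too close to name a winner. Now compare across the fork, endo with endo: the barrier in electronic energy above the separated molecules at ωB97M-V/def2-TZVP//B3LYP-D3(BJ)/def2-SVP in the gas phase of the endo sulfur near inner substituent path lies 2.1 kcal/mol above that of the endo sulfur opposite inner substituent path. Then take the last of the four: the barrier in electronic energy above the separated molecules at ωB97M-V/def2-TZVP//B3LYP-D3(BJ)/def2-SVP in the gas phase of the exo sulfur near inner substituent path lies 2.4 kcal/mol above that of the endo sulfur opposite inner substituent path. Over the whole series the calculation spans a range of 2.4 kcal/mol between the lowest and the highest value of the barrier in electronic energy above the separated molecules at ωB97M-V/def2-TZVP//B3LYP-D3(BJ)/def2-SVP in the gas phase in the series.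

And where do the paths arrive? The first path comes to a reaction energy of -43.8 kcal/mol in electronic energy between the separate, relaxed molecules of the two sides at ωB97M-V/def2-TZVP//B3LYP-D3(BJ)/def2-SVP in the gas phase on the endo sulfur opposite inner substituent path. Its partner comes to a reaction energy of -44.1 kcal/mol in electronic energy between the separate, relaxed molecules of the two sides at ωB97M-V/def2-TZVP//B3LYP-D3(BJ)/def2-SVP in the gas phase on the exo sulfur opposite inner substituent path. Enantiomers are equal in energy, so the gap between these two values can only come from the conformers computed. Across the fork you find a reaction energy of -43.0 kcal/mol in electronic energy between the separate, relaxed molecules of the two sides at ωB97M-V/def2-TZVP//B3LYP-D3(BJ)/def2-SVP in the gas phase on the endo sulfur near inner substituent path. Beside it stands a reaction energy of -43.0 kcal/mol in electronic energy between the separate, relaxed molecules of the two sides at ωB97M-V/def2-TZVP//B3LYP-D3(BJ)/def2-SVP in the gas phase on the exo sulfur near inner substituent path.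

Back, then, to the transition states, this time to the charges. Three carbons each meet a new partner, so take them path by path. You find C1 with a charge of -0.31 e at the transition state of the endo sulfur opposite inner substituent path, C9 with a charge of -0.23 e and C6 with a charge of -0.18 e. Next come C1 with a charge of -0.32 e at the transition state of the exo sulfur opposite inner substituent path, C9 with a charge of -0.23 e and C6 with a charge of -0.20 e. On the other side of the fork stand C9 with a charge of -0.25 e at the transition state of the endo sulfur near inner substituent path, C1 with a charge of -0.30 e and C6 with a charge of -0.20 e. The set closes with C9 with a charge of -0.25 e at the transition state of the exo sulfur near inner substituent path, C1 with a charge of -0.30 e and C6 with a charge of -0.22 e.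

One atom remains, the sulfur that every path carries into the ring. Set the four paths side by side for S4: in rising order of the charge on S4 at the transition state: the endo sulfur opposite inner substituent path, -0.12 e; the endo sulfur near inner substituent path, -0.08 e, and the exo sulfur opposite inner substituent path, -0.08 e, about the same; the exo sulfur near inner substituent path, -0.05 e. Does the charge on S4 at the transition state go along with the barrier?

Among the four paths, in every pair that differs in both, the lower barrier in electronic energy above the separated molecules at ωB97M-V/def2-TZVP//B3LYP-D3(BJ)/def2-SVP in the gas phase goes with the more negative charge on S4 at the transition state; in one further pair the barrier differs though that charge does not.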